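Two groups stand out in the drawing, a trimethylsilyl group and a methyl group: `C[Si](C)(C)[C:6]1=[CH:1][C@@H:2](C)[S:9](=O)(=O)[CH2:4]1>>C[Si](C)(C)[C:6](/[CH:1]=[CH:2]\C)=[CH2:4].O=[S:9]=O`. The reactant is a five-membered cyclic sulfone. The trimethylsilyl group sits on C6, an alkene carbon, with its silicon bound straight to the ring. C6 is double-bonded to C1, which carries one hydrogen, and single-bonded to C4, a methylene carbon. The methyl group sits on C2, a saturated stereogenic carbon with one hydrogen, and C2 stands next to C1. The sulfur, S9, bears two oxygens and links C2 and C4.

In the reaction, C2-S9 and C4-S9 break, and the sulfur leaves with its two oxygens as sulfur dioxide. C1-C6 drops to a single bond. C6-C4 rises to a double bond, and C4 is now a methylene end of an open-chain diene. C2-C1 rises to a double bond, drawn in the (Z) form, and C2 is now an alkene carbon bearing the methyl group and one hydrogen, with its stereogenic centre gone.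

As drawn, this reaction is a cheletropic loss of sulfur dioxide from a 3-sulfolene to a diene; a card (the numbers of one class's reactions, counted together) of that class is counted over 35 such reactions that we have computed ourselves; without exception they start from a 3-sulfolene with a methyl group on a saturated ring carbon and a group on a double-bond carbon; of each the card counts the path that forms the new stereogenic double bond in the (Z) form. The card's members are told apart by the group on the double-bond carbon farther from the methyl group; no other drawn feature differs among them. All energies here are electronic, at ωB97M-V/def2-TZVP//B3LYP-D3(BJ)/def2-SVP in the gas phase, and a barrier is measured from the minimum at the reactant end of the path. The card's barriers have a median of 37.7 kcal/mol; eight of ten lie between 36.5 kcal/mol and 39.0 kcal/mol. The card's test on itself: each member is left out in turn and given the median of the others; the mean absolute error is 0.9 kcal/mol, and 94% of the estimates lie within two kcal/mol. Left out in its turn, this reaction is given 37.7 kcal/mol. Computed, this reaction's barrier comes to 39.1 kcal/mol. This barrier lies at the upper edge of the span in which eight of ten of the card's barriers lie, within 0.1 kcal/mol of that end. At 1.4 kcal/mol too low, the estimate's miss is larger than the card's mean error of 0.9 kcal/mol. For the two breaking bonds the card keeps two counts: one of the shorter and one of the longer in each reaction; at the saddle point, the shorter breaking bond (C4-S9 here) spans 2.16 Å to 2.30 Å over the card's middle eight tenths, is estimated at 2.24 Å and calculated at 2.25 Å; the longer breaking bond (C2-S9 here) spans 2.42 Å to 2.52 Å over the card's middle eight tenths, is estimated at 2.47 Å and calculated at 2.44 Å.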